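Look at the drawing with me: here is the hydrogen member, `c1ccc([N-:2][N+:4]#[CH:5])cc1.FC(F)(F)[C:6]#[N:7]>>FC(F)(F)[c:6]1[n:2](-c2ccccc2)[n:4][cH:5][n:7]1`. In the left-hand molecule, N2 carries the phenyl group and a formal minus charge, N4 carries a formal plus charge, and C5 is joined to N4 by a triple bond. C5 bears a hydrogen. The partner has a triple bond between C6 and N7, and C6 bears the trifluoromethyl group.

What about the chloro member? It starts from `Cl[C:5]#[N+:4][N-:2]c1ccccc1` and meets the same partner, `[N:7]#[C:6]C(F)(F)F`. Spot the one change: a chlorine on C5 where the hydrogen stood. Which bonds must form? C5-N7 and N2-C6. The product has a ring of five atoms, with C5 between N4 and N7. That puts the varied group directly on an atom that gains a bond in this step, and the other new bond joins N2 to C6.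

You have three questions to carry along. What does the chlorine do to the barrier? How do C5-N7 and N2-C6 stand against each other at the transition state of each member? Where does each step end?

Energies come next. Energies are given in electronic energy at ωB97M-V/def2-TZVP//B3LYP-D3(BJ)/def2-SVP in the gas phase, unless something else is named, and a barrier is counted from the separated molecules. Now the barrier. In the calculation, from the hydrogen member to the chloro member the barrier in electronic energy above the separated molecules at ωB97M-V/def2-TZVP//B3LYP-D3(BJ)/def2-SVP in the gas phase goes down by 1.1 kcal/mol, from 4.3 kcal/mol to 3.2 kcal/mol.

Open the transition states now. For the bonds you need one definition: by bond order is meant the Wiberg bond order in the IAO basis, at B3LYP-D3(BJ)/def2-SVP. The group was changed on C5, and the bond to ask about is C5-N7, which you hold against N2-C6. Take the hydrogen member: how do the two bonds stand? At the transition state of the hydrogen member, C5-N7 and N2-C6 are about equally far along. Now put the chlorine on C5 and ask again. C5-N7 and N2-C6 are about equally far along at the transition state of the chloro member. And where on the path do these structures lie? The transition state is early in both members. Set the two members side by side, bond by bond. The two members are about the same in the mean share of their change in bond order that the two forming bonds have made, the share of its change in bond order that C5-N7 has made, the share of its change in bond order that N2-C6 has made and the synchronicity, all at the transition state.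

Where does each step end? The reaction energy in electronic energy between the separate, relaxed molecules of the two sides at ωB97M-V/def2-TZVP//B3LYP-D3(BJ)/def2-SVP in the gas phase for the hydrogen member, -89.4 kcal/mol, is higher than that for the chloro member, -94.2 kcal/mol.

And with the method that produced the optimised structures? The barrier in electronic energy above the separated molecules at B3LYP-D3(BJ)/def2-SVP in the gas phase for the chloro member, -1.1 kcal/mol, is lower than that for the hydrogen member, 0.6 kcal/mol.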